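Which groups sit on the reacting atoms as drawn? `[H]/[N:8]=[CH:3]/C` is an imine. Its carbon C3 bears a methyl group and one hydrogen, its nitrogen N8 bears one hydrogen, and a double bond joins C3 to N8. `N[C:2](O)=[O:7]` is carbamic acid. Its carbon C2 bears an amino group and a hydroxyl group, and a double bond joins C2 to the oxygen O7, which bears nothing else. Written as one step, the two molecules give a single product: `[H]/[N:8]=[CH:3]/C.N[C:2](O)=[O:7]>>C[CH:3]1[O:7][C:2](N)(O)[NH:8]1`.

A carbon-nitrogen bond forms, a carbon-oxygen bond forms, a carbon-nitrogen double bond becomes a single bond and a carbon-oxygen double bond becomes a single bond: this step and the other members of its class, steps that start from two molecules, taken from a public data set and computed anew, share this pattern of bonds. Of a structure only the changing bonds, and which of them have an atom in common, decide on membership; 9 non-hydrogen atoms is the largest member's size.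

Which atoms of the two molecules become bonded? The imine nitrogen N8 gains the acid carbon C2 as a partner in a new bond, N8-C2. The imine carbon C3 gains the acid oxygen O7 as a partner in a new bond, C3-O7.

What happens to the two double bonds? C2-O7 drops to a single bond, and C3-N8 drops to a single bond.

What is new in the product? `C[CH:3]1[O:7][C:2](N)(O)[NH:8]1` holds a ring of four atoms, with O7 between C3 and C2 and with N8 between C2 and C3. C2 now carries O7 and N8 beside its amino and hydroxyl groups, and C3 carries O7 and N8 beside its methyl group and hydrogen.

Geometries from B3LYP-D3(BJ)/def2-SVP; on them electronic energies in the gas phase, barriers from the separated molecules.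

-4.7 kcal/mol: by so much this step's barrier moves from B3LYP/def2-SVP, 53.9 kcal/mol, to B3LYP-D3(BJ)/def2-SVP, 49.2 kcal/mol. For that change the class's median is -4.7 kcal/mol over 88 steps computed alike; eight of ten lie between -5.9 kcal/mol and -3.9 kcal/mol; this step lies inside that span. In eight of ten or more of these steps the class's median, added to the barrier at B3LYP/def2-SVP, gave the barrier at B3LYP-D3(BJ)/def2-SVP to within 1.2 kcal/mol: on a next step of the class computed alike allow for that much. Left as it stands, this step's 53.9 kcal/mol at B3LYP/def2-SVP lies 4.7 kcal/mol from its barrier at B3LYP-D3(BJ)/def2-SVP; the class's median added gives a sum of 49.2 kcal/mol, 0.0 kcal/mol away: within the allowance. The 88 steps counted include this step.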